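Every bond stays in place through this step, and each atom keeps its partners on both sides. Your question was what it costs to turn this amide, and here is the molecule: `[CH2:3](CCC)[N:1]([C:2](=[O:6])[CH:4](C)[CH3:7])[c:5]1ncc(C2CCCCC2)o1`. What happens here is a rotation about the carbon-nitrogen bond in an N-aryl amide. The moving part is C2-N1, which joins the carbonyl carbon to a nitrogen that also holds a butyl chain through C3 and an oxazole ring through C5, with a cyclohexyl group on that ring and an isopropyl group on C2 through C4. OrbMol v2 (a neural network potential) provided both geometries and energies.

The forecaster had the drawing, the kind of step and a note on the starting form, and no number, and took C2-N1 for a tertiary amide bond whose barrier came from breaking the donation of the nitrogen lone pair into the carbonyl. It reasoned that the electron-poor oxazole ring on N1 competed for that lone pair, which weakened the amide resonance and cut the barrier below that of a plain dialkyl amide. It also judged that N1 could still donate into the ring at the saddle point, which stabilised the twisted form. It saw the isopropyl group at C4 facing the butyl chain at C3 in the planar start, and it reckoned that twisting relieved this crowding and lowered the barrier a little further. With C5 beside O6, it pictured the ring staying nearly coplanar, with some repulsion between O6 and the ring heteroatoms. At the saddle point it had N1 pyramidalise somewhat and C2-N1 stretch toward a single bond, and it settled on a barrier clearly lower than in a simple amide.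

What does the turn cost? Numbers mean gas-phase electronic energy, measured from the starting form, if nothing else is said. The calculation returns a barrier of 8.9 kcal/mol in electronic energy, alongside a barrier of 9.1 kcal/mol in free energy (298 K, one atmosphere, Grimme's treatment of low modes). The path was followed from a single starting conformer. End minus start comes to 0.3 kcal/mol in electronic energy, and the two count as level. The free energy of the step at 298 K comes to 0.9 kcal/mol. For the barrier in electronic energy the forecast came to 12.0 kcal/mol, 3.1 kcal/mol too high.

Now follow the atoms. The side of O6 is held by C5 at the outset and by C3 at the finish. At the top C5 and C3 straddle the carbonyl plane and lean toward O6. At the top the torsion angle O6-C2-N1-C3 comes to 74°; it is about 165° at the outset and about 10° at the finish. At the outset the torsion angle O6-C2-N1-C5 is about -5°, at the top -62°, at the finish about -165°. C2-N1 comes to 1.46 Å at the top, against 1.39 Å at the outset and 1.39 Å at the finish. The guess for the axis at the transition state, 1.44 Å, ended up 0.02 Å too short. At the outset the sum of the three bond angles at N1 is 359°, at the top about 345°, at the finish 360°. Keep the origin of these figures in view. OrbMol v2 imitates ωB97M-V/def2-TZVPD. Other groups ride along. A turn about C2-C4 comes with the motion, and the torsion N1-C2-C4-C7 reads -63° at the top, against about -105° at the outset and about 30° at the finish. The group joined through N1-C5 turns as well. Just one of the two paths over the top was followed.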